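A: The forecaster could see the structures, the bonds that change, the level and the medium. It could see no number of the calculation. Here is the step as drawn: `F/[CH:6]=[CH:3]/[CH:8]=[CH:1]/CCC/[CH:9]=[CH:5]/Cl>>F[C@@H:6]1[CH:3]=[CH:8][C@@H:1]2CCC[C@@H:9]2[C@H:5]1Cl`.

B: What kind of step is that?

A: As drawn, from left to right, this step is an intramolecular Diels-Alder reaction.

B: Read me the atoms.

A: The open chain carries fluorine on C6 and chlorine on C5. C6, C3, C8 and C1 make up the diene, with double bonds at C6-C3 and C8-C1. C9 and C5 make up the alkene. Three methylene groups link C1 to C9. The product as drawn holds a six-membered ring fused to a five-membered ring.

B: Which bonds have to change?

A: Two bonds form, C6-C5 and C1-C9. C3-C8 rises to a double bond. C6-C3, C8-C1 and C5-C9 each drop to a single bond.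

B: What did the forecaster make of the barrier?

A: The forecaster judged neither partner to be electronically activated. It reasoned that a fluorine on the diene end and a chlorine on the alkene end would be weak perturbations. It inferred a figure for the barrier from these two points.

B: And the two forming bonds?

A: The forecaster reasoned that the tether would pull C1 and C9 toward each other. C1-C9 should then be the shorter forming bond at the saddle point. The forecaster thought that C6-C5 would be less formed, since it joins the two halogen-bearing carbons. The forecaster assumed that the two halogens would repel each other, and that the terminal positions would be less constrained. It guessed a separate length for each bond, with C6-C5 the longer.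

B: Its view of the saddle point as a whole?

A: The forecaster pictured both new bonds as partly formed and the diene as partly flattened toward the product. It concluded that the transition state would stand central on the path.

B: Now the calculation. What does the whole step come to in energy?

A: Unless the sentence names something else, read every energy as electronic energy at ωB97M-V/def2-TZVP on geometries from B3LYP-D3(BJ)/def2-SVP in the gas phase and every barrier as measured from the minimum at the reactant end of the path. Over the whole step the calculation gives a reaction energy of -42.9 kcal/mol at ωB97M-V/def2-TZVP//B3LYP-D3(BJ)/def2-SVP in the gas phase, in electronic energy, between the minima at the two ends of the path.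

B: Does a continuum medium move the barrier?

A: At B3LYP-D3(BJ)/def2-SVP, in electronic energy, the SMD (solvation model based on density) continuum model of acetonitrile in place of the gas phase moves the barrier, counted from the reactant at its lowest located minimum, by 0.1 kcal/mol: the two values count as about the same. At B3LYP-D3(BJ)/def2-SVP, in electronic energy, the SMD (solvation model based on density) continuum model of toluene in place of the gas phase moves the barrier, counted from the reactant at its lowest located minimum, by 0.1 kcal/mol: the two values count as about the same.

B: And the height of the barrier itself?

A: One set of structures, the saddle point and the minima on both sides as optimised at B3LYP-D3(BJ)/def2-SVP, gives a barrier in electronic energy above the minimum at the reactant end of the path in the gas phase of 22.4 kcal/mol at B3LYP-D3(BJ)/def2-SVP, 20.1 kcal/mol at PBE0-D3(BJ)/def2-SVP, 28.0 kcal/mol at ωB97X-D/6-311+G(d,p), 29.0 kcal/mol at ωB97X-D/def2-TZVP and 26.9 kcal/mol at ωB97M-V/def2-TZVP. The blind forecast of 27.0 kcal/mol for the barrier in electronic energy above the minimum at the reactant end of the path at ωB97M-V/def2-TZVP//B3LYP-D3(BJ)/def2-SVP in the gas phase proved 0.1 kcal/mol too high, which counts as a hit.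

B: Now the geometry. How far apart are the two halogen-bearing carbons?

A: The optimised structures give a C6-C5 distance of 1.52 Å at the product end of the path and a C6-C5 distance of 2.23 Å at the transition state. The forecast of 2.40 Å for C6-C5 proved 0.17 Å too long.

B: And the pair held by the tether?

A: This bond shows a C1-C9 distance of 1.56 Å at the product end of the path and a C1-C9 distance of 2.26 Å at the transition state. The forecast of 2.15 Å for C1-C9 proved 0.11 Å too short, which counts as a hit.

B: What do the bond orders say about the saddle point?

A: The bond orders are of Wiberg's kind, in the IAO basis and the charges are IAO charges, at B3LYP-D3(BJ)/def2-SVP. The bond order of C6-C5 at the transition state, 0.35, and that of C1-C9, 0.34, are about the same. The diene carbons show a C3-C8 bond order of 1.39 at the transition state, a C6-C3 bond order of 1.44 and a C8-C1 bond order of 1.47. The alkene carbons show a C5-C9 bond order of 1.49.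

B: How far has each forming bond come?

A: C6-C5 has covered 35% of the way to its product bond order, and C1-C9 has covered 35% of the way to its product bond order. At the transition state, C6-C5 and C1-C9 are about equally far along. Along the path C6-C5 and C1-C9 change together, and the path runs in one stage. On average the two forming bonds stand at 35% of their change in bond order at the transition state.

B: Where on the path does that put the saddle point?

A: The blind forecast that the transition state would be central does not hold: the transition state is early.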